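Nothing here is taken on trust. Four bonds are at stake in `CN(C)C(=O)[C:7]1=[CH:11][CH:3]=[CH:6][CH2:5][CH2:13]1.[CH2:8]=[CH2:1]>>CN(C)C(=O)[c:7]1[cH:11][cH:3][cH:6][cH:5][cH:13]1.[CH3:8][CH3:1]`: H5-C8 and H13-C1 form, H5-C5 and C13-H13 break. The step drawn here, read from left to right, is a transfer of two hydrogens from a dihydroarene to an alkene, drawn as one step.

Read the ring of `CN(C)C(=O)[C:7]1=[CH:11][CH:3]=[CH:6][CH2:5][CH2:13]1` atom by atom. It has six ring atoms and carries the dimethylamide group. C7 bears that group and is double-bonded to C11; C11 is singly bonded to C3, C3 is double-bonded to C6, and then come C5 and C13, with C13 joined back to C7. H5 is one of the two hydrogens on C5, H13 one of the two on C13. The other partner, `[CH2:8]=[CH2:1]`, is C8 and C1 joined by a double bond. In `[CH3:8][CH3:1]`, the former H5 stands on C8 and the former H13 on C1, and C8-C1 drops to a single bond; `CN(C)C(=O)[c:7]1[cH:11][cH:3][cH:6][cH:5][cH:13]1` keeps the ring and the dimethylamide group, with H5 and H13 gone from it.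

An arrow settles neither the height of the climb nor the timing of the four bonds, and each claim from here on has to come from the calculation. Lengths, bond orders and energies along the path carry the argument. Bond orders are Wiberg bond orders in the IAO basis. Barriers are counted from the complex of the two partners; unless something else is named they are given in electronic energy, in the gas phase, at B3LYP-D3(BJ)/def2-SVP.

Start with H5 and H13: how far are they from C8 and C1? 4% into the stretch of the path in which the bonds change, the electronic energy at B3LYP-D3(BJ)/def2-SVP in the gas phase stands at 11.5 kcal/mol above the complex of the two partners; H5-C8 is 1.96 Å long (bond order 0.05), H13-C1 is 1.93 Å long (0.05), H5-C5 is 1.11 Å long (0.88), C13-H13 is 1.10 Å long (0.87).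

Now for the crest between C5, C13, C8 and C1. Where on the way does the transition state lie? The transition state lies at 52% of the stretch of the path in which the bonds change. What are H5-C8, H13-C1, H5-C5 and C13-H13 like at that point? 52% into the stretch of the path in which the bonds change, the electronic energy at B3LYP-D3(BJ)/def2-SVP in the gas phase stands at 27.5 kcal/mol above the complex of the two partners; H5-C8 is 1.46 Å long (bond order 0.39), H13-C1 is 1.46 Å long (0.37), H5-C5 is 1.31 Å long (0.54), C13-H13 is 1.28 Å long (0.55). How high is that crest? The calculation finds a barrier in electronic energy above the complex of the two partners at B3LYP-D3(BJ)/def2-SVP in the gas phase that comes to 27.5 kcal/mol. Beside it stands a barrier in electronic energy above the complex of the two partners at ωB97M-V/def2-TZVP//B3LYP-D3(BJ)/def2-SVP in the gas phase that comes to 36.9 kcal/mol. How far have the changes come by then? Judged by how far the bond changes have come at the transition state, 40% on average (under 40% early, over 60% late), the transition state is central; the per cent of the stretch says where it lies on the way, which is another measure.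

The path has a single stage. Does one new bond run ahead of the other, H5-C8 or H13-C1? Along the path H5-C8 and H13-C1 change together. Is either of them further along at the transition state? H5-C8 and H13-C1 are about equally far along at the transition state. And the two bonds that break, H5-C5 and C13-H13: one after the other, or as a pair? Along the path H5-C5 and C13-H13 change together. Does H5-C5 trail H5-C8 at the transition state, with H5 passing between C5 and C8? At the transition state, H5-C5 and H5-C8 are about equally far along.

What is left of H5-C5 and C13-H13 further along the path? 93% into the stretch of the path in which the bonds change, the electronic energy at B3LYP-D3(BJ)/def2-SVP in the gas phase stands at 15.8 kcal/mol below the complex of the two partners; H5-C8 is 1.09 Å long (bond order 0.90), H13-C1 is 1.09 Å long (0.89), H5-C5 is 1.82 Å long (0.06), C13-H13 is 1.79 Å long (0.06). The point at 93% of that stretch is not the path's end: its energy stands 25.5 kcal/mol above the minimum at the product end of the path. The step comes with a reaction energy of -41.3 kcal/mol in electronic energy between the minima at the two ends of the path at B3LYP-D3(BJ)/def2-SVP in the gas phase.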